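Start with the two molecules as drawn. In `FC(F)(F)[C:1]([CH:8]=[CH2:7])=[O:4]` the carbonyl carbon C1 carries a trifluoromethyl group on one side and a vinyl group, C8 and C7, on the other; the carbonyl oxygen is O4. In `CCO[CH:2]=[CH2:6]` the ethoxy group sits on C2, and C6 is the free methylene end of the double bond. The product `CCO[C@H:2]1[O:4][C:1](C(F)(F)F)=[CH:8][CH2:7][CH2:6]1` is a six-membered ring holding one oxygen, with the ethoxy group on the carbon next to that oxygen and the trifluoromethyl group on the ring double bond.

Reading from one side to the other, two new bonds close the ring. C7-C6 forms between the two methylene ends. O4-C2 forms between the carbonyl oxygen and the carbon that bears the ethoxy group. C7-C8 drops to a single bond, and so do C1-O4 and C6-C2. C8-C1 rises to a double bond. At the saddle point the reacting atoms form a ring of six atoms, in the endo arrangement. That saddle point and the minima on both sides were optimised at B3LYP-D3(BJ)/def2-SVP; every other level named below is a single point on those structures.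

How high is the climb to this saddle point, and how does the number differ from one level to another? A convention comes before any energy: unless something else is named, an energy here is an electronic energy at B3LYP-D3(BJ)/def2-SVP in the gas phase, and a barrier is counted from the separated molecules.

The shifts come before the barriers. On the plain variant, going from B3LYP-D3(BJ)/def2-SVP to B3LYP/6-31G(d)//B3LYP-D3(BJ)/def2-SVP, in electronic energy in the gas phase, raises the barrier, counted from the separated molecules, by 7.4 kcal/mol. Next, going from B3LYP-D3(BJ)/def2-SVP to B3LYP-D3(BJ)/6-31G(d)//B3LYP-D3(BJ)/def2-SVP, in electronic energy in the gas phase, moves the barrier, counted from the separated molecules, by 0.4 kcal/mol, which counts as about the same. For the remaining level, going from B3LYP-D3(BJ)/def2-SVP to ωB97M-V/def2-TZVP//B3LYP-D3(BJ)/def2-SVP, in electronic energy in the gas phase, raises the barrier, counted from the separated molecules, by 7.4 kcal/mol.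

Now the barriers themselves, in that order of levels. At the geometry's own level the calculation finds a 3.9 kcal/mol barrier in electronic energy above the separated molecules at B3LYP-D3(BJ)/def2-SVP in the gas phase. The next single point yields an 11.3 kcal/mol barrier in electronic energy above the separated molecules at B3LYP/6-31G(d)//B3LYP-D3(BJ)/def2-SVP in the gas phase. Then comes a 3.5 kcal/mol barrier in electronic energy above the separated molecules at B3LYP-D3(BJ)/6-31G(d)//B3LYP-D3(BJ)/def2-SVP in the gas phase. The fourth entry is an 11.3 kcal/mol barrier in electronic energy above the separated molecules at ωB97M-V/def2-TZVP//B3LYP-D3(BJ)/def2-SVP in the gas phase.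

What does closing the ring return in energy? The computed value at the geometry's own level is a -40.2 kcal/mol reaction energy in electronic energy between the separate, relaxed molecules of the two sides at B3LYP-D3(BJ)/def2-SVP in the gas phase. The single points give a -33.7 kcal/mol reaction energy in electronic energy between the separate, relaxed molecules of the two sides at B3LYP/6-31G(d)//B3LYP-D3(BJ)/def2-SVP in the gas phase, a -39.9 kcal/mol reaction energy in electronic energy between the separate, relaxed molecules of the two sides at B3LYP-D3(BJ)/6-31G(d)//B3LYP-D3(BJ)/def2-SVP in the gas phase and a -39.5 kcal/mol reaction energy in electronic energy between the separate, relaxed molecules of the two sides at ωB97M-V/def2-TZVP//B3LYP-D3(BJ)/def2-SVP in the gas phase.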